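`CC[C:1](C)=[N+:3]=[N-:2].C[C:9]#[CH:4]>>CC[C@@:1]1(C)[N:3]=[N:2][CH:4]=[C:9]1C`

`CC[C:1](C)=[N+:3]=[N-:2].C1CC1[C:9]#[CH:4]>>CC[C@:1]1(C)[N:3]=[N:2][CH:4]=[C:9]1C1CC1`

Each of the two reactions drawn here, read from left to right, is a 1,3-dipolar cycloaddition of a diazo compound to an alkyne.

The diazo compound is the same in the methyl member and the cyclopropyl member: its carbon, C1, carries an ethyl group and a methyl group and is doubly bonded to the central nitrogen N3, which is doubly bonded to the terminal nitrogen N2. As drawn, N3 bears a positive formal charge and N2 a negative one. The partner in each case is a terminal alkyne with a triple bond between C9 and C4, and C4 carries a hydrogen. Two bonds form, the same two in both reactions: C1-C9 and N2-C4. No bond breaks. C1-N3 drops to a single bond, and C9-C4 is left as a double bond. The one group that is changed stands on C9: a methyl group in the methyl member, a cyclopropyl ring attached through one of its carbons in the cyclopropyl member. C9 is itself one end of the new bond C1-C9. Each product is a neutral five-membered ring of C1, N3, N2, C4 and C9, with N3 and N2 doubly bonded. C1 is a ring carbon holding the ethyl and methyl groups, C9 holds the varied group, and C4 holds its hydrogen.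

Each structure is the one optimised at B3LYP-D3(BJ)/def2-SVP, whatever the level of its energy; the kind of energy and the medium stay the same throughout: electronic energy, in the gas phase; the two barriers have one kind of zero: the separated molecules; which barrier is the lower is said only for gaps over 1.0 kcal/mol.

At B3LYP/def2-SVP, the methyl member has a barrier of 19.2 kcal/mol and the cyclopropyl member one of 18.9 kcal/mol: 0.3 kcal/mol apart, and so too close to call.

At B3LYP-D3(BJ)/def2-SVP the calculation gives 12.0 kcal/mol for the methyl member and 10.8 kcal/mol for the cyclopropyl member: the cyclopropyl member has the lower one, by 1.2 kcal/mol.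

The methyl member's barrier moves by -7.2 kcal/mol from B3LYP/def2-SVP to B3LYP-D3(BJ)/def2-SVP, the cyclopropyl member's by -8.1 kcal/mol; the cyclopropyl member's barrier less the methyl member's makes a gap of -0.3 kcal/mol before the change and of -1.2 kcal/mol after, a move of 0.9 kcal/mol.

With 327 pairs of 313 reactions of this class counted, a single barrier moves by a median of 6.9 kcal/mol, the gap of a pair by a median of 0.7 kcal/mol, signs left aside; eight of ten gaps keep within 1.8 kcal/mol; among the 238 pairs with a called gap at B3LYP/def2-SVP the order is the same at B3LYP-D3(BJ)/def2-SVP for 184, the other way round for 11 and too close to call for 43; this pair is one of those counted.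

Where a further pair of the class comes in, carry the gap over from B3LYP/def2-SVP to B3LYP-D3(BJ)/def2-SVP unchanged and allow 1.8 kcal/mol, which covers eight cases of ten; the barriers themselves move at least twice as far: 6.9 kcal/mol in the median against 0.7 kcal/mol; the 1.8 kcal/mol comes from the spread of the gaps' moves and holds nothing of the error of either level.

This pair's gap moves by 0.9 kcal/mol, within the 1.8 kcal/mol that eight of ten keep; too close to call at B3LYP/def2-SVP, the pair's order is called at B3LYP-D3(BJ)/def2-SVP: the cyclopropyl member has the lower barrier.

How often such an estimate holds was counted on some computed cases of the class; for further cases it may hold less often.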